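`C[N+:9](=[CH2:5])[CH-:4][C:7](CC#N)=[C:2](C)[CH3:6]`

Let us look at what is on the board. N9 carries a methyl group and is double-bonded to the methylene end C5, and its third neighbour is C4. N9 bears the formal positive charge and C4 the formal negative one. C4 is joined to C7, which carries a cyanomethyl group, and C7 is double-bonded to C2. C2 carries two methyl groups, and one of them, C6, holds the hydrogen H6 that we are watching. Here is the reaction as drawn: `C[N+:9](=[CH2:5])[CH-:4][C:7](CC#N)=[C:2](C)[CH3:6]>>C[N:9]([CH3:5])/[CH:4]=[C:7](/CC#N)[C:2](C)=[CH2:6]`.

The step drawn here, read from left to right, is a [1,6] shift of hydrogen from a methyl group, cis to the dipole on the far carbon of the vinyl group, to the methylene end of a vinyl azomethine ylide, giving an N-methyl-1-aminodiene.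

Reading across the arrow, H6-C5 forms and H6-C6 breaks. C6-C2 rises to a double bond, C7-C4 rises to a double bond, C2-C7 drops to a single bond and N9-C5 drops to a single bond.

How high is the saddle point between these two structures? What becomes of that number when we change the kind of energy, or the place where the count starts? We are asking about one saddle point, and it can carry several numbers.

What follows is electronic energy at ωB97M-V/def2-TZVP on geometries from B3LYP-D3(BJ)/def2-SVP in the gas phase, with each barrier counted from the reactant at its lowest located minimum, wherever nothing else is named. For the shift of H6 from C6 to C5, the calculation finds a barrier of 6.9 kcal/mol at ωB97M-V/def2-TZVP//B3LYP-D3(BJ)/def2-SVP in the gas phase, in electronic energy, above the reactant at its lowest located minimum.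

Now we walk through the kinds of energy. Zero-point energy comes next, with a barrier of 5.2 kcal/mol at ωB97M-V/def2-TZVP//B3LYP-D3(BJ)/def2-SVP in the gas phase, in electronic energy with zero-point energy, above the reactant at its lowest located minimum. We can also place the shift itself: at B3LYP-D3(BJ)/def2-SVP in the gas phase, electronic energy with zero-point energy in place of electronic energy lowers the barrier, counted from the reactant at its lowest located minimum, by 1.7 kcal/mol. Enthalpy is the next kind, with a barrier of 4.4 kcal/mol at ωB97M-V/def2-TZVP//B3LYP-D3(BJ)/def2-SVP in the gas phase, in enthalpy, above the reactant at its lowest located minimum. Here too we place the shift: at B3LYP-D3(BJ)/def2-SVP in the gas phase, enthalpy in place of electronic energy lowers the barrier, counted from the reactant at its lowest located minimum, by 2.5 kcal/mol. Then comes free energy, with a barrier of 6.3 kcal/mol at ωB97M-V/def2-TZVP//B3LYP-D3(BJ)/def2-SVP in the gas phase, in free energy (harmonic, 1 atm), above the reactant at its lowest located minimum. Treating the low modes after Grimme brings a barrier of 6.0 kcal/mol at ωB97M-V/def2-TZVP//B3LYP-D3(BJ)/def2-SVP in the gas phase, in free energy (low modes after Grimme, 1 atm), above the reactant at its lowest located minimum.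

The standard state is the fixed pressure or concentration to which a free energy is referred. Moving to the other standard state, the harmonic treatment has a barrier of 6.3 kcal/mol at ωB97M-V/def2-TZVP//B3LYP-D3(BJ)/def2-SVP in the gas phase, in free energy (harmonic, 1 M), above the reactant at its lowest located minimum. With the low modes after Grimme, we have a barrier of 6.0 kcal/mol at ωB97M-V/def2-TZVP//B3LYP-D3(BJ)/def2-SVP in the gas phase, in free energy (low modes after Grimme, 1 M), above the reactant at its lowest located minimum.

Where does the count start? The path has a minimum at its reactant end, and from that starting point the calculation has a barrier of 6.9 kcal/mol at ωB97M-V/def2-TZVP//B3LYP-D3(BJ)/def2-SVP in the gas phase, in electronic energy, above the minimum at the reactant end of the path.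

Where does the step lead? The step has a reaction energy of -25.5 kcal/mol at ωB97M-V/def2-TZVP//B3LYP-D3(BJ)/def2-SVP in the gas phase, in electronic energy, between the minima at the two ends of the path. The geometry level gives a reaction energy of -22.1 kcal/mol at B3LYP-D3(BJ)/def2-SVP in the gas phase, in electronic energy, between the minima at the two ends of the path.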